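How close can somebody come to the barrier and the transition state of this step from the structures alone?

Start with what the forecaster could see: the structures, the bonds that change, the level and the medium. It could see no number of the calculation, neither a barrier nor a length nor a bond order. So let us stand where it stood and read the drawing slowly.

Here is the step as drawn: `[CH2:4]=[O+:6][O-:2].C[C:5](C(F)(F)F)=[CH2:7]>>C[C@:5]1(C(F)(F)F)[CH2:4][O:6][O:2][CH2:7]1`. The step drawn here, read from left to right, is a 1,3-dipolar cycloaddition of a carbonyl oxide to an alkene. Partner A is `[CH2:4]=[O+:6][O-:2]`, which bears O2, C4 and O6, and partner B is `[CH2:7]=[C:5](C)C(F)(F)F`, which bears C5 and C7.

Read the labels with me. In partner A, C4 is double-bonded to the central oxygen O6, which carries the formal plus charge, and O6 is joined to the terminal oxygen O2, which carries the formal minus charge. In partner B, a double bond joins C5 and C7. C5 bears a methyl group and a trifluoromethyl group, and C7 is a methylene end. Two bonds form, C4-C5 and O2-C7. C4-O6 drops to a single bond, and C5-C7 drops to a single bond. The product is a five-membered ring with two adjacent oxygens.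

Now follow the reasoning from those structures. The forecaster reasoned that the trifluoromethyl group would pull electron density out of the double bond and lower its empty orbital. It reasoned that the filled orbital of partner A would act mainly through O2 and that the empty orbital of partner B would have its larger lobe on C7. From this the forecaster expected O2-C7 to be fairly short at the transition state. The forecaster expected C4-C5 to be considerably longer, since C5 would carry two groups and C4 would be the less reactive end of partner A.

The barrier came next. The forecaster thought that a high-energy partner A and a favourable orbital match should help the reaction along. It argued that the two groups on C5 and the lost stabilisation of the complex should push the barrier up. The forecaster judged that these two sides would balance at a single value above the complex. The forecaster inferred that a strongly downhill step should have an early transition state, with both new bonds still long against their final values.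

Now we open the calculation. The level is ωB97M-V/def2-TZVP//B3LYP-D3(BJ)/def2-SVP in the gas phase and the energies are given in electronic energy, unless something else is named; a barrier is counted from the complex of the two partners. For the step from one end of the path to the other, the calculation arrives at a -65.1 kcal/mol reaction energy in electronic energy between the minima at the two ends of the path at ωB97M-V/def2-TZVP//B3LYP-D3(BJ)/def2-SVP in the gas phase.

And how high is the climb on the way there? The barrier in electronic energy above the complex of the two partners in the gas phase, always with the saddle point and the minima on both sides as optimised at B3LYP-D3(BJ)/def2-SVP, comes to 1.6 kcal/mol at B3LYP-D3(BJ)/def2-SVP, 0.7 kcal/mol at PBE0-D3(BJ)/def2-SVP, 2.9 kcal/mol at ωB97X-D/def2-SVP, 4.5 kcal/mol at ωB97X-D/def2-TZVP and 3.3 kcal/mol at ωB97M-V/def2-TZVP. The blind forecast of 9.0 kcal/mol for the barrier in electronic energy above the complex of the two partners at ωB97M-V/def2-TZVP//B3LYP-D3(BJ)/def2-SVP in the gas phase lies 5.7 kcal/mol over the calculated value.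

Next come the two distances at the saddle point. For the carbon-carbon contact, the calculation has C4-C5 at 2.49 Å at the transition state. The forecast of 2.35 Å for C4-C5 is 0.14 Å shorter than the calculated value and counts as a hit. The optimised saddle point has O2-C7 at 2.31 Å, and the forecast of 2.05 Å for O2-C7 is 0.26 Å shorter than the calculated value. For comparison, the path ends with C4-C5 at 1.55 Å at the product end of the path and O2-C7 at 1.42 Å.

Distances are one measure, and now we need a second. Bond orders are Wiberg bond orders in the IAO basis and charges are IAO charges, at B3LYP-D3(BJ)/def2-SVP. The saddle point carries a bond order of 0.19 for C4-C5 at the transition state and a bond order of 0.22 for O2-C7. The two bonds that were double in the partners stand at a bond order of 1.45 for C4-O6 and a bond order of 1.67 for C5-C7.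

Now put these on a common scale. C4-C5 has made 17% of its change in bond order, and O2-C7 has made 19% of its change in bond order. The calculation also reports a synchronicity of 0.95 at the transition state. Along the path O2-C7 and C4-C5 change together, and the path runs in one stage. The two forming bonds have made 18% of their change in bond order on average at the transition state. The blind forecast that the transition state would be early holds: the saddle point is early.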